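One methyl group and one hydrogen sit on each of the two reacting carbons, and the drawing shows no further substituent: `C[CH:2]=[N+:9]=[N-:8].C[CH:4]=[S:7]>>C[C@H:2]1[N:9]=[N:8][C@@H:4](C)[S:7]1`. Next to C2 stands N9, with N8 at the end of that chain; next to C4 stands S7. Partner A is `C[CH:2]=[N+:9]=[N-:8]`, which bears C2, N8 and N9, and partner B is `C[CH:4]=[S:7]`, which bears C4 and S7. As drawn, from left to right, this step is a 1,3-dipolar cycloaddition of a diazo compound to a thiocarbonyl group.

Two bonds have to form, C2-S7 and N8-C4, and the product is a ring of five atoms. S7-C4 drops to a single bond. C2-N9 drops to a single bond. The plus charge on N9 and the minus charge on N8 are gone in the product, where these two nitrogens stay doubly bonded. That leaves questions open. Does one new bond run ahead of the other? Does anything stop between the two ends of the path? Which partner gives electrons, and what does each pay to be bent into shape? A sceptic wants each of these settled by a number.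

Begin with the geometry at the saddle point, where the optimised structure has lengths of 2.51 Å for C2-S7 and 2.27 Å for N8-C4 at the transition state. For scale, the product has a C2-S7 distance of 1.85 Å at the product end of the path and an N8-C4 distance of 1.48 Å. How far has each bond come in terms of electrons shared? By bond order is meant the Wiberg bond order in the IAO basis, by charge the IAO charge, at B3LYP-D3(BJ)/def2-SVP. The forming bonds show a bond order of 0.29 for C2-S7 at the transition state and a bond order of 0.30 for N8-C4. In terms of progress, C2-S7 stands at 28% of its change in bond order, and N8-C4 stands at 26% of its change in bond order. Is this balance a snapshot, or does it last along the path? Along the path C2-S7 and N8-C4 change together, and the path has a single stage. The calculation assigns a synchronicity of 0.98 at the transition state. The old bonds at this point stand with a bond order of 1.35 for C2-N9 at the transition state, a bond order of 1.59 for S7-C4 and a bond order of 2.27 for N9-N8. Where does the saddle point lie between the two ends? On average the two forming bonds stand at 27% of their change in bond order, and the transition state is early.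

Now the electrons. Which partner gives them? Among the frontier orbitals, the gap from the HOMO of partner B to the LUMO of partner A at B3LYP-D3(BJ)/def2-SVP, 4.8 eV, is larger than the gap from the HOMO of partner A to the LUMO of partner B at B3LYP-D3(BJ)/def2-SVP, 3.6 eV. Partner A has -0.21 e on C2 at the reactant end of the path against -0.11 e on C2 at the transition state. Partner B has -0.07 e on S7 at the reactant end of the path against -0.12 e on S7 at the transition state.

What does the bending cost? An energy is now needed. Energies are given in enthalpy at ωB97M-V/def2-TZVP//B3LYP-D3(BJ)/def2-SVP in the gas phase, unless something else is named, and a barrier is counted from the separated molecules. For the two partners, the electronic distortion energy of partner A at B3LYP-D3(BJ)/def2-SVP in the gas phase, 11.6 kcal/mol, is larger than that of partner B, 3.4 kcal/mol. Against that cost stands an electronic interaction energy of -17.7 kcal/mol between the two distorted partners at the transition state at B3LYP-D3(BJ)/def2-SVP in the gas phase.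

How high, then, is the climb to the saddle point? The calculation finds a barrier in enthalpy above the separated molecules at ωB97M-V/def2-TZVP//B3LYP-D3(BJ)/def2-SVP in the gas phase that comes to 1.3 kcal/mol. A second count gives a barrier in enthalpy above the complex of the two partners at ωB97M-V/def2-TZVP//B3LYP-D3(BJ)/def2-SVP in the gas phase that comes to 4.5 kcal/mol. Where does the step end? It ends at a reaction energy of -37.7 kcal/mol in enthalpy between the separate, relaxed molecules of the two sides at ωB97M-V/def2-TZVP//B3LYP-D3(BJ)/def2-SVP in the gas phase.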